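I start with the drawings. The diene is `CCC[C:4]([CH:6]=[CH2:1])=[CH2:3]`. Its propyl group sits on C4, and C4 is bonded to the end carbon C3. One partner is `O=C[CH:8]=[CH2:9]`, with a formyl group on C8. The other is `O=[N+]([O-])[CH:8]=[CH2:9]`, with a nitro group on that same carbon. C9 carries only hydrogens in both. The formyl reaction as drawn is `CCC[C:4]([CH:6]=[CH2:1])=[CH2:3].O=C[CH:8]=[CH2:9]>>CCC[C:4]1=[CH:6][CH2:1][CH2:9][C@@H:8](C=O)[CH2:3]1`, and the nitro reaction is `CCC[C:4]([CH:6]=[CH2:1])=[CH2:3].O=[N+]([O-])[CH:8]=[CH2:9]>>CCC[C:4]1=[CH:6][CH2:1][CH2:9][C@@H:8]([N+](=O)[O-])[CH2:3]1`. Two bonds form in each, C1-C9 and C3-C8. A ring of six atoms closes. C1-C6, C4-C3 and C9-C8 each drop to a single bond, and C6-C4 rises to a double bond. The one change between the members sits on C8, an atom that takes a new bond.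

What would the structures lead one to think? The forecaster reasoned that the nitro group would be the stronger acceptor of the two. It reasoned that the nitro group would draw charge more strongly than the formyl group. The forecaster expected a deeper acceptor orbital and a smaller gap to the diene's donor orbital for the nitro partner. The forecaster expected the nitro member to have the lower barrier and guessed a size for the gap.

What follows is electronic energy at ωB97M-V/def2-TZVP on geometries from B3LYP-D3(BJ)/def2-SVP in the gas phase, with each barrier counted from the separated molecules, wherever nothing else is named. The blind forecast that the nitro member would have the lower barrier holds: the barrier in electronic energy above the separated molecules at ωB97M-V/def2-TZVP//B3LYP-D3(BJ)/def2-SVP in the gas phase for the nitro member, 13.8 kcal/mol, is lower than that for the formyl member, 15.5 kcal/mol. As for the size of the gap, the blind forecast of 2.5 kcal/mol for the gap by which the nitro member would lie below the other, both barriers taken in electronic energy above the separated molecules at ωB97M-V/def2-TZVP//B3LYP-D3(BJ)/def2-SVP in the gas phase, came out 0.8 kcal/mol too large, which counts as a hit. With the nitro group on C8 in place of the formyl group, the barrier in electronic energy above the separated molecules at ωB97M-V/def2-TZVP//B3LYP-D3(BJ)/def2-SVP in the gas phase of the nitro member lies 1.7 kcal/mol below that of the formyl member. I also keep a second pair of barriers in view. The barrier in electronic energy above the separated molecules at B3LYP-D3(BJ)/def2-SVP in the gas phase for the formyl member, 8.1 kcal/mol, is higher than that for the nitro member, 6.4 kcal/mol.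

Now I go to the transition states, one bond at a time. The group sits on C8. My question goes to C3-C8 now. C3-C8 at the transition state of the nitro member, 2.42 Å, is shorter than that bond at the transition state of the formyl member, 2.56 Å. Length is one measure, and I want a second one. By bond order is meant the Wiberg bond order in the IAO basis, at B3LYP-D3(BJ)/def2-SVP. For the same bond, the share of its change in bond order that C3-C8 has made at the transition state of the formyl member, 22%, and that at the transition state of the nitro member, 24%, are about the same. I leave that one there and move on.

Then I cross to the other new bond, C1-C9, between the two methylene ends. C1-C9 at the transition state of the formyl member, 2.04 Å, is shorter than that bond at the transition state of the nitro member, 2.13 Å. On the bond-order side, the share of its change in bond order that C1-C9 has made at the transition state of the formyl member, 47%, is larger than that at the transition state of the nitro member, 41%.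

Now I compare the two bonds inside each member. At the transition state of the formyl member, C3-C8 is less advanced than C1-C9. At the transition state of the nitro member, C3-C8 is less advanced than C1-C9. Where do these saddle points sit on the path? The transition state is early in both members.

Where does each step end? Each product keeps its group on C8, and C8 is bonded to C3 and C9 in the ring. The reaction energy in electronic energy between the separate, relaxed molecules of the two sides at ωB97M-V/def2-TZVP//B3LYP-D3(BJ)/def2-SVP in the gas phase for the formyl member, -46.7 kcal/mol, is higher than that for the nitro member, -52.5 kcal/mol.

Does the C1-C9 distance at the transition state go along with the barrier here?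

In this pair the lower barrier in electronic energy above the separated molecules at ωB97M-V/def2-TZVP//B3LYP-D3(BJ)/def2-SVP in the gas phase goes with the longer C1-C9 distance at the transition state.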